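The step is drawn as `C[N:6](O)[C@@:8](C)(O)[C@@H:9](C)[OH:3]>>C[N:6](O)[C@@H:9](C)[C:8](C)(O)[OH:3]`, and its reacting atoms sit on two neighbouring carbons: C8 carries the nitrogen N6, and C9, the carbon next to it, carries the oxygen O3.

In this step, as in every member of its class, a carbon-nitrogen bond forms, a carbon-oxygen bond forms, a carbon-nitrogen bond breaks and a carbon-oxygen bond breaks; the members are steps that start from one molecule, all from two public data sets and recomputed here. For the class it counts which bonds change and which of them share an atom, nothing else in the molecule; no member has more than 10 non-hydrogen atoms.

The reactant is an open chain with no ring. C8 bears N6, a methyl group, a hydroxy group and C9, and C9 bears a hydrogen, a methyl group, the hydroxy oxygen O3 and C8. Both carbons are drawn as stereocentres. N6 carries a methyl group and a hydroxy group of its own, and O3 carries one hydrogen. The nitrogen and the oxygen exchange their carbons. N6 passes from C8 to C9: C8-N6 breaks and C9-N6 forms. O3 passes from C9 to C8: C9-O3 breaks and C8-O3 forms. At the saddle point the reacting atoms C8, C9, N6 and O3 form a ring of four atoms. In the product, C8 bears two hydroxy groups, one of them new through O3, and is drawn with no stereocentre mark; C9 now bears the nitrogen N6.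

Geometries from B3LYP-D3(BJ)/def2-SVP; on them electronic energies in the gas phase, barriers from the minimum at the reactant end of the path. +7.7 kcal/mol: by so much this step's barrier moves from B3LYP-D3(BJ)/def2-SVP, 79.8 kcal/mol, to ωB97M-V/def2-TZVP, 87.5 kcal/mol. Its class, 107 steps computed alike, has a median of +1.4 kcal/mol for that change, with eight of ten from -1.9 kcal/mol to +6.9 kcal/mol: this step lies over the upper end of that span. A median move of +1.4 kcal/mol is less than the scatter around it: the allowance counts for more than the median; for a next step computed alike expect the barrier at ωB97M-V/def2-TZVP within 5.5 kcal/mol of its barrier at B3LYP-D3(BJ)/def2-SVP plus the class's median: eight of ten or more of the counted steps lay inside. Left as it stands, this step's 79.8 kcal/mol at B3LYP-D3(BJ)/def2-SVP lies 7.7 kcal/mol from its barrier at ωB97M-V/def2-TZVP; once the median is added the distance is 6.3 kcal/mol (the sum: 81.2 kcal/mol): outside the allowance. The 107 steps counted include this step.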